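How does the step `O=C/[CH:7]=[CH:9]/[O:8][CH2:2][C:1]#[CH:6]>>O=C[C@H:7]([CH:6]=[C:1]=[CH2:2])[CH:9]=[O:8]` run along its path, which bonds change, and how high is its barrier?

An aldehyde group sits on C7, and C7 carries a double bond to C9. C9 bears the ether oxygen O8, and O8 is joined to the methylene carbon C2. C2 sits next to the alkyne carbon C1, and the triple bond runs from C1 to the terminal carbon C6. As drawn, from left to right, this step is a propargyl Claisen-type [3,3]-sigmatropic rearrangement to an allene.

Read off the drawing, C7-C6 forms and O8-C2 breaks. C9-O8 rises to a double bond, C2-C1 rises to a double bond, and C7-C9 drops to a single bond. C1-C6, a triple bond on the left, is a double bond on the right. At the transition state the reacting atoms form a ring of six atoms. The arrangement is s-trans: the oxygen of the non-reacting carbonyl group on C7 lies on the side of its bond to C7 away from the double bond C7-C9.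

From the structures one would expect one transition state with bond making and bond breaking coupled. The forecaster concluded that the path would run in one stage. The forecaster reasoned that the carbon-oxygen bond would be the weaker one and that the oxygen end would gain carbonyl stabilisation early. The aldehyde group on C7 should make C7 a poorer nucleophile toward C6 and should delay C7-C6. O8-C2 was therefore expected to change before C7-C6. The forecaster reasoned that the energy gain on the way to the dialdehyde would keep the transition state from being late and that a central position would be right. The aldehyde group should push the barrier up somewhat, and the forecaster expected a gain of conjugation in the product to offset part of that, but was mistaken in assuming such a gain: conjugation is lost, as C7 becomes a saturated carbon.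

For what comes now, unless something else is named, an energy here is an electronic energy at B3LYP-D3(BJ)/def2-SVP in the gas phase, and a barrier is counted from the minimum at the reactant end of the path. By bond order is meant the Wiberg bond order in the IAO basis, by charge the IAO charge.

The bonds to watch are C7-C6 and O8-C2. At 2% of the stretch of the path in which the bonds change the electronic energy at B3LYP-D3(BJ)/def2-SVP in the gas phase is 18.8 kcal/mol above the minimum at the reactant end of the path, with C7-C6 at 2.61 Å (bond order 0.04), O8-C2 at 1.48 Å (0.86).

Where does the transition state lie? The transition state lies at 40% of the stretch of the path in which the bonds change. The calculation gives the climb to it as a 35.1 kcal/mol barrier in electronic energy above the minimum at the reactant end of the path at ωB97M-V/def2-TZVP//B3LYP-D3(BJ)/def2-SVP in the gas phase. The path itself has a 30.6 kcal/mol barrier in electronic energy above the minimum at the reactant end of the path at B3LYP-D3(BJ)/def2-SVP in the gas phase. The blind forecast of 32.0 kcal/mol for the barrier in electronic energy above the minimum at the reactant end of the path at B3LYP-D3(BJ)/def2-SVP in the gas phase came out 1.4 kcal/mol too high, which counts as a hit. On the position of that saddle point, the blind forecast that the transition state would be central holds: the two forming and breaking bonds have made 41% of their change in bond order at the transition state, on average: by that measure (under 40% early, over 60% late) it is central; where it lies on the way, in per cent of the stretch, is another measure.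

Do O8-C2 and C7-C6 change one after the other? O8-C2 is half changed at 39% of the stretch of the path in which the bonds change, and C7-C6 is half changed at 54% of that stretch. The blind forecast that O8-C2 would change before C7-C6 along the path has the numbers leaning in its favour: they put O8-C2 ahead, though not by enough on every measure for a firm call. The forecast that the path would run in one stage holds: along the path the bonds change in one stage.

C7-C6 and O8-C2 come up once more on the other side of the saddle point. At 73% of the stretch of the path in which the bonds change the electronic energy at B3LYP-D3(BJ)/def2-SVP in the gas phase is 17.0 kcal/mol above the minimum at the reactant end of the path, with C7-C6 at 1.83 Å (bond order 0.73), O8-C2 at 2.19 Å (0.12). At 73% of that stretch the path is not yet at its end: the energy there lies 29.5 kcal/mol above the minimum at the product end of the path. The step has a -12.5 kcal/mol reaction energy in electronic energy between the minima at the two ends of the path at B3LYP-D3(BJ)/def2-SVP in the gas phase.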